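Of the two new bonds that close this ring, which one has come further when you reach the transition state?

Start with what is on the board: `c1ccc([N+:5](=[CH2:2])[O-:3])cc1.C[C:6]([N+](=O)[O-])=[CH2:9]>>C[C@@:6]1([N+](=O)[O-])[O:3][N:5](c2ccccc2)[CH2:2][CH2:9]1`.

The step drawn here, read from left to right, is a 1,3-dipolar cycloaddition of a nitrone to an alkene.

Partner A is `[CH2:2]=[N+:5]([O-:3])c1ccccc1`, which bears C2, O3 and N5, and partner B is `[CH2:9]=[C:6](C)[N+](=O)[O-]`, which bears C6 and C9. Read the drawing with me. In partner A, N5 carries a phenyl group and a formal positive charge, it is double-bonded to the methylene carbon C2, and it is singly bonded to O3, which carries the formal negative charge. In partner B, C6 carries a methyl group and a nitro group and is double-bonded to the methylene carbon C9.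

What has to happen? C2-C9 forms and O3-C6 forms, so a five-membered ring closes, running through O3, N5, C2, C9 and C6. C2-N5 drops to a single bond, and so does C9-C6. Notice where the groups end up: the new oxygen bond goes to the carbon that holds the methyl and nitro groups, and the new carbon bond goes to the end that holds two hydrogens. What does the drawing leave open? How far has each new bond come at the transition state, which partner gives electrons, and how high is the barrier?

Go to the saddle point, then. This is the endo transition state, and its reacting atoms form a ring of five atoms. The calculation locates it with a single imaginary frequency of 330i cm-1 and lengths of 2.10 Å for C2-C9 and 2.29 Å for O3-C6 at the transition state. Compare the finished ring, with C2-C9 at 1.54 Å at the product end of the path and O3-C6 at 1.41 Å.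

How far has each bond travelled? For this question, note that by bond order is meant the Wiberg bond order in the IAO basis, by charge the IAO charge, at B3LYP-D3(BJ)/def2-SVP. C2-C9 has made 43% of its change in bond order at the transition state, and O3-C6 has made 21% of its change in bond order. So there is your answer to the opening question: along the path O3-C6 lags behind C2-C9. Where does that place the saddle point between the two ends? On average the two forming bonds stand at 32% of their change in bond order at the transition state, and this is an early transition state. And the bonds the partners bring with them? The optimised structure has a C2-N5 bond order of 1.32 at the transition state, a C9-C6 bond order of 1.48 and an N5-O3 bond order of 1.27.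

Which partner gives electrons? Look at the frontier orbitals: the gap from the HOMO of partner B to the LUMO of partner A at B3LYP-D3(BJ)/def2-SVP, 6.5 eV, is larger than the gap from the HOMO of partner A to the LUMO of partner B at B3LYP-D3(BJ)/def2-SVP, 3.6 eV. Now follow the charge itself. Partner A has given up 0.09 e of charge at the transition state, and partner B has taken up 0.09 e of charge at the transition state. The oxygen of partner A shows this too, with -0.52 e on O3 at the reactant end of the path and -0.43 e on O3 at the transition state.

Is there a stop anywhere on the way? Along the path the bonds change in one stage.

That leaves the energy, and you need its terms. Here, energies are given in electronic energy at ωB97M-V/def2-TZVP//B3LYP-D3(BJ)/def2-SVP in the gas phase and a barrier is counted from the complex of the two partners, unless something else is named. How high is the climb? The calculation arrives at a barrier of 12.4 kcal/mol in electronic energy above the complex of the two partners at ωB97M-V/def2-TZVP//B3LYP-D3(BJ)/def2-SVP in the gas phase. And where does the step end? The ring closes with a reaction energy that comes to -33.2 kcal/mol in electronic energy between the minima at the two ends of the path at ωB97M-V/def2-TZVP//B3LYP-D3(BJ)/def2-SVP in the gas phase.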